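`COC(=O)[N-:4]/[N+:7](C)=[N:8]/C.c1csc([C:2]#[CH:3])c1`

Two bonds have to be made, N8-C3 and N4-C2, and none has to be broken outright, in `COC(=O)[N-:4]/[N+:7](C)=[N:8]/C.c1csc([C:2]#[CH:3])c1>>COC(=O)[N:4]1[N:7](C)[N:8](C)[CH:3]=[C:2]1c1cccs1`. The step drawn here, read from left to right, is a 1,3-dipolar cycloaddition of an azimine to an alkyne.

What is the molecule on the left? The azimine is a chain of three nitrogens. N4 carries the formal negative charge and a methoxycarbonyl group. N7 carries the formal positive charge and a methyl group. N8 carries a methyl group and is joined to N7 by a double bond.

What is its partner? The alkyne is a thiophene with an ethynyl group on the ring carbon next to sulfur. C2 is the alkyne carbon attached to that ring, and C3 is the alkyne carbon at the open end, bearing one hydrogen.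

Which atoms meet? N8, with its methyl group, meets C3, with its hydrogen. N4, with its methoxycarbonyl group, meets C2, with its thiophene ring.

What stands on the right? The product is one neutral molecule with a five-membered ring, built from N4, N7, N8, C3 and C2 in sequence. The formal charges of N4 and N7 are absent from it.

What becomes of the multiple bonds? N8-N7 drops to a single bond. C3-C2, a triple bond in the alkyne, is a double bond in the ring.

By reaction energy is meant the difference between the separate, relaxed molecules of the two sides; only the level of the energy changes: the geometries are those of B3LYP-D3(BJ)/def2-SVP; the comparison is of electronic energies in the gas phase. For this step the calculation gives a reaction energy of -59.2 kcal/mol at M06-2X/def2-TZVP and of -62.3 kcal/mol at ωB97M-V/def2-TZVP, a shift of -3.1 kcal/mol. Among the 413 steps counted for this class, the shift has its median at -2.8 kcal/mol; -3.7 kcal/mol to -1.8 kcal/mol holds eight of ten; this step is among those counted and lies inside that span. For a further step in this class, the reaction energy at ωB97M-V/def2-TZVP is estimated as the one at M06-2X/def2-TZVP less 2.8 kcal/mol, allowing 1.0 kcal/mol, as far as that span reaches from the median; such a margin covers the move from one level to the other and says nothing of the error left at the second. Applied to this step, the rule turns -59.2 kcal/mol into -62.0 kcal/mol (less 2.8 kcal/mol), where ωB97M-V/def2-TZVP gives -62.3 kcal/mol, 0.3 kcal/mol away, inside the margin.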